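What happens in `COC(=O)[N-:5][N+:7](C)=[CH2:3].N#CC[CH:4]=[CH2:9]>>COC(=O)[N:5]1[N:7](C)[CH2:3][CH2:9][C@H:4]1CC#N`, and how high is the barrier?

Let us begin with the groups on the reacting atoms, reading only the drawing. One partner is a chain of three atoms: C3, N7 and N5. C3 is a methylene end, double-bonded to N7. N7 carries a methyl group and the formal positive charge. N5 is bonded to N7, carries the formal negative charge and bears the methoxycarbonyl group, so an ester carbonyl stands directly on that nitrogen. The other partner is `[CH2:9]=[CH:4]CC#N`. Its carbon-carbon double bond joins C9, a methylene end with two hydrogens, to C4, which holds one hydrogen and the cyanomethyl group. One methylene carbon thus separates the cyano group from the double bond.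

Now see what can join to what. The chain offers two ends, C3 and N5, and the double bond offers two carbons, C9 and C4. In the product as drawn, C3 is bonded to C9 and N5 is bonded to C4: the two methylene ends have met, and the carbon with the cyanomethyl group has met the nitrogen with the ester group. That closes a five-membered ring of N5, N7, C3, C9 and C4. N7 and N5 stay bonded to each other, with the methyl group still on N7 and the methoxycarbonyl group still on N5. In the product both nitrogens are neutral as drawn, and C4 is drawn as a stereocentre. Both new bonds belong to the same step, and the saddle point of that step has the exo shape.

No structure was relaxed in a solvent: each number there rests on single points at the gas-phase geometries and is set against the gas phase; energies are electronic, at B3LYP-D3(BJ)/def2-SVP, the barrier counted from the complex of the two partners; 0.5 kcal/mol or less counts as about the same.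

For this ring closure, the calculation gives a barrier of 8.0 kcal/mol in the gas phase.

Acetonitrile raises the barrier by 0.9 kcal/mol in the conductor-like model and raises it by 0.9 kcal/mol in SMD.

Toluene raises the barrier by 0.6 kcal/mol in the conductor-like model and raises it by 0.5 kcal/mol in SMD: the second counts as about the same as in the gas phase.

Acetonitrile and toluene leave the barrier about where the other does, 0.3 kcal/mol apart, both in the conductor-like model.

By charge is meant the IAO charge.

The labelled atoms are C3, N7 and N5 of the chain and C9 and C4 of the double bond: C3-C9 forms, N5-C4 forms, C3-N7 drops to a single bond and C9-C4 drops to a single bond.

Signs aside, the labelled atoms bear 0.17 e less charge at the transition state than at the reactant end of the path.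

In every 100 steps computed alike whose labelled atoms bear over 0.10 e less charge, signs aside, at the transition state, acetonitrile in the conductor-like model lowers the barrier in 31, raises it in 33 and leaves it about the same in 36: this step belongs to the 33 with the higher barrier; in SMD acetonitrile raises this step's barrier.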